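`CCC(=O)C[CH2:8][C:5](C)(C)[S@@:2](C)=[O:4]>>CCC(=O)C[CH:8]=[C:5](C)C.C[S:2][OH:4]`

`C[S@:2](=[O:4])[C:5](C)(C)[CH2:8]CC(=O)C(F)(F)F>>C[S:2][OH:4].C[C:5](C)=[CH:8]CC(=O)C(F)(F)F`

Taken from left to right as drawn, the one reaction is a sulfoxide syn elimination and so is the other.

Same core in both reactions: S2 carries a methyl group and O4, and it is bonded to C5, a carbon with two methyl groups of its own; C5 is bonded to C8, which holds H8. The propanoyl member and the trifluoroacetyl member each have this one molecule on the left-hand side. Each has two molecules on the right-hand side. One is common to both members: S2 with its methyl group, bonded to O4, which now carries the former H8. The other is a ketone with an alkene between C5 and C8. The right-hand side has H8-O4, which the left-hand side lacks. H8-C8 and C5-S2 are gone. C8-C5 rises to a double bond, and S2-O4 drops to a single bond.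

The one changed group is the acyl group of the chain: propanoyl in the propanoyl member, trifluoroacetyl in the trifluoroacetyl member. On each side of each reaction it stands on a methylene attached to C8. It sits on no atom whose bonds change but on a neighbour of one, with that methylene between its carbonyl carbon and C8.

In the solvent model no structure is relaxed again: reactants and products stand as optimised in the gas phase; only the medium changes; the reaction energies stay electronic and at B3LYP-D3(BJ)/def2-SVP; which member has the lower, that is the more negative, reaction energy is said only for differences above 1.0 kcal/mol; right-hand side less left-hand side, taken between the separate, relaxed molecules of the two sides: that is either member's reaction energy.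

Taken in the gas phase, the reaction energy is 13.1 kcal/mol in the propanoyl member's case and 11.9 kcal/mol in the trifluoroacetyl member's; the difference comes to 1.2 kcal/mol, and the lower value belongs to the trifluoroacetyl member.

The reaction energies in a conductor-like polarizable continuum model of toluene are 12.8 kcal/mol (the propanoyl member) and 11.9 kcal/mol (the trifluoroacetyl member): too close to call, the difference being 0.9 kcal/mol.

On paper, the trifluoroacetyl member's reaction forwards and the propanoyl member's backwards add up to an exchange, whose energy is the trifluoroacetyl member's reaction energy less the propanoyl member's.

The shifts from the gas phase to the conductor-like model of toluene are -0.3 kcal/mol (the propanoyl member) and 0.0 kcal/mol (the trifluoroacetyl member): the difference goes from -1.2 kcal/mol to -0.9 kcal/mol, a change of 0.3 kcal/mol.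

The count for this class covers 74 pairs built from 69 reactions: a reaction energy shifts by 0.3 kcal/mol in the median, a difference by 0.5 kcal/mol (sizes only); eight in ten differences change by 0.9 kcal/mol at most; a lower member is named in the gas phase in 47 pairs; in the conductor-like model of toluene that member stays lower in 44, gives way in none, and the call is too close in 3; this pair was itself counted.

If the pair is a new one of this class, the difference in the conductor-like model of toluene can be put equal to the one in the gas phase, a rule that is off by 0.9 kcal/mol or less eight times out of ten; of the 47 ranked pairs the ranking survives in 44; in this class one reaction energy alone shifts no more than a difference changes: 0.3 kcal/mol against 0.5 kcal/mol in the median; agreement between the two settings is counted; the accuracy of the continuum model is a separate matter.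

This pair: a change of 0.3 kcal/mol in the difference, within the 0.9 kcal/mol that covers eight pairs in ten; and a ranking is possible in the gas phase (the trifluoroacetyl member lower) but not in the conductor-like model of toluene.

How often such an estimate holds was counted on some computed cases of the class; for further cases it may hold less often.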